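Read off the drawing first, the groups on and next to the reacting atoms: `CC(=O)N(C)[C:4]1=[C:8](C(F)(F)F)[N:5](C)[C:3](=[O:9])[C:7]1=O>>CC(=O)N(C)[C:4](/[C:8](C(F)(F)F)=[N:5]/C)=[C:7]=O.[C-:3]#[O+:9]`.

The step drawn here, read from left to right, is a loss of carbon monoxide from a pyrrole-2,3-dione to an imidoylketene.

The reactant is a single ring of five atoms: N5, C3, C7, C4 and C8, with C8 bonded back to N5. N5 carries a methyl group and stands between C3 and C8. C3 is a carbonyl carbon with O9 on it, bonded to N5 on one side and to C7 on the other. C7 is another carbonyl carbon, a ketone carbon with an unlabelled oxygen. C4 and C8 share the ring's one carbon-carbon double bond. C8 bears the trifluoromethyl group. C4 bears a ring-external nitrogen with a methyl group and an acetyl group on it, and none of the bonds in that substituent changes.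

One molecule stands on the left and two on the right: C3 and O9 leave as carbon monoxide. Two bonds break, and both end at C3: N5-C3 and C3-C7. C3-O9, a double bond in the reactant, is drawn as a triple bond in carbon monoxide, with a formal minus charge on C3 and a formal plus charge on O9. Three bonds among the remaining atoms change order: N5-C8 rises to a double bond, C7-C4 rises to a double bond, and C4-C8 drops to a single bond. The organic product is an open chain. New in it are the ketene unit of C4, C7 and the oxygen on C7, and the imine unit of C8 and N5, with N5 holding its methyl group.

Counted from the reactant at its lowest located minimum; in this class one molecule passes through the saddle point; all at B3LYP-D3(BJ)/def2-SVP in the gas phase, the geometries and harmonic frequencies too.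

Added here is the change in zero-point energy, the energy that a molecule's vibrations keep even at absolute zero.

This reaction's barrier: 49.8 kcal/mol in electronic energy, 46.2 kcal/mol with zero-point energy; the correction is -3.6 kcal/mol.

Over 176 counted reactions of the class: a median of -3.5 kcal/mol, -3.7 kcal/mol to -3.2 kcal/mol for four in five.

For a further reaction of the class: its electronic barrier less 3.5 kcal/mol, margin 0.3 kcal/mol: enough in at least four of five counted reactions.

49.8 kcal/mol less 3.5 kcal/mol leaves 46.3 kcal/mol; computed: 46.2 kcal/mol; the gap, 0.1 kcal/mol, lies inside the margin.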